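Student: What changes in this step, atom by atom, and what can I take from it to a further step of its kind?

Tutor: Start from the groups beside the reacting atoms, in the reaction as drawn: `C[C:9]1=[C:1](c2ccco2)[CH2:7][CH:5]=[CH:2][CH2:11]1>>C[c:9]1[c:1](-c2ccco2)[cH:7][cH:5][cH:2][cH:11]1.[H][H]`. The step drawn here, read from left to right, is a loss of dihydrogen from a cyclohexa-1,4-diene to an arene. The molecule on the left, `C[C:9]1=[C:1](c2ccco2)[CH2:7][CH:5]=[CH:2][CH2:11]1`, is a six-membered carbon ring with two drawn double bonds, C1-C9 and C2-C5. C7 and C11 are the reacting carbons, and each is a ring methylene between those two double bonds. C7 has C1 as one neighbour, and C1 carries a furan ring, bonded through the carbon next to the furan oxygen. C11 has C9 as one neighbour, and C9 carries a methyl group. The other neighbours, C5 beside C7 and C2 beside C11, each carry one hydrogen. Two molecules stand on the right. One is `C[c:9]1[cH:11][cH:2][cH:5][cH:7][c:1]1-c1ccco1`, a benzene ring with the methyl group on C9 and the furan ring on C1. The other is dihydrogen, `[H][H]`. The new bond is H7-H11, joining H7 from C7 and H11 from C11. H7-C7 and C11-H11 break. The ring bonds C7-C1, C7-C5, C9-C11 and C11-C2, drawn single on the left, gain double-bond character. C1-C9 and C2-C5, drawn double on the left, are bonds of the benzene ring on the right.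

The comparison is of electronic energies in the gas phase; both levels are run on one set of geometries, from B3LYP-D3(BJ)/def2-SVP; each reaction energy is taken between the separate, relaxed molecules of the two sides. From B3LYP-D3(BJ)/def2-SVP to B3LYP-D3(BJ)/def2-TZVP this step's reaction energy goes from -1.0 kcal/mol to -3.1 kcal/mol; the shift is -2.1 kcal/mol. In this class, with 117 steps counted, the shift has its median at -1.9 kcal/mol; -2.1 kcal/mol to -1.6 kcal/mol holds eight of ten; this step, one of those counted, lies at the lower end of that span. Given a further step of the class, its reaction energy at B3LYP-D3(BJ)/def2-SVP less 1.9 kcal/mol stands for the one at B3LYP-D3(BJ)/def2-TZVP, usually to within 0.3 kcal/mol, that span's farthest reach from its median; what the margin covers is the shift's spread among the counted steps, not the error of either level. For this step the rule yields -1.0 kcal/mol less 1.9 kcal/mol, that is -2.9 kcal/mol, against -3.1 kcal/mol at B3LYP-D3(BJ)/def2-TZVP; 0.2 kcal/mol apart, inside the margin.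

How often such an estimate holds was counted on some computed cases of the class; for further cases it may hold less often.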